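On seeing the structures, the forecaster pictured a fragmentation in which everything would happen within one small cycle of reacting atoms. Let us put the molecule on the board so that we can see what it was looking at. The reactant is `OC[CH2:7][C:5](O)(O)[OH:8]`. C5 carries three hydroxyl groups and the methylene carbon C7; one of those hydroxyl groups is O8 with its hydrogen H8. The products are `O[C:5](O)=[O:8]` and `OC[CH3:7]`. Reading from one side to the other, C5-C7 breaks, O8-H8 breaks, C7-H8 forms, and C5-O8 rises to a double bond. The four reacting atoms C5, O8, H8 and C7 close a ring of four atoms at the transition state.

Now the reasoning. The forecaster argued that a hydrogen passing between an oxygen and a carbon that both sit on the same atom would travel at angles far from linear, with poor overlap for the new bond to carbon. It reasoned that such a transfer should cost a very high barrier, even for a reaction expected to run downhill. The forecaster thought that the two spectator hydroxyl groups on C5 would help a little by supporting positive character there, and that the remote hydroxyl group of the chain would not matter. It reasoned that C7 is a primary alkyl carbon with nothing to support negative charge, so the hydrogen transfer should be advanced before the carbon-carbon bond could let go. From this the forecaster expected a carbon-carbon bond stretched well past its normal length and a lengthened hydroxyl bond, with the hydrogen still shared. A broken-open carbon skeleton with a shared hydrogen should, to the forecaster, mean a central transition state.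

We turn to the calculation, and we begin with geometry. The carbon-carbon bond starts with C5-C7 at 1.53 Å at the reactant end of the path, and the optimised saddle point has C5-C7 at 2.34 Å at the transition state. On this distance, the forecast of 2.15 Å for C5-C7 came out 0.19 Å too short. Next we look at the hydroxyl bond, which begins with O8-H8 at 0.97 Å at the reactant end of the path and stands with O8-H8 at 1.11 Å at the transition state. The forecast of 1.25 Å for O8-H8 came out 0.14 Å too long, which counts as a hit. The new bond to carbon shows C7-H8 at 1.67 Å. The saddle point carries a single imaginary frequency of 1748i cm-1, and within that mode C7-H8 makes up 63% of the stretching of the three forming and breaking bonds in the imaginary mode, while C5-C7 makes up 1% of the stretching of the three forming and breaking bonds in the imaginary mode.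

Lengths are one measure of the bonds; bond orders are another. A word on definitions: bond orders are Wiberg bond orders in the IAO basis and charges are IAO charges, at B3LYP-D3(BJ)/def2-SVP. For the skeleton, C5-C7 has covered 77% of the way to its product bond order at the transition state. For the hydroxyl bond, O8-H8 has covered 42% of the way to its product bond order, and for the bond to carbon, C7-H8 has covered 26% of the way to its product bond order. By these bond orders, the guess that the hydrogen transfer would be advanced before the carbon-carbon bond let go did not hold. Over the set, the three forming and breaking bonds have made 48% of their change in bond order on average. As to where the saddle point lies along the path, the blind forecast that the transition state would be central holds: this is a central transition state.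

We can also ask what the two carbons carry. C7 goes from -0.29 e on C7 at the reactant end of the path to -0.63 e on C7 at the transition state. C5 goes from 0.58 e on C5 at the reactant end of the path to 0.73 e on C5 at the transition state.

What remains is the energy. Our convention: what follows is electronic energy at M06-2X/def2-TZVP on geometries from B3LYP-D3(BJ)/def2-SVP in the gas phase wherever nothing else is named, with each barrier counted from the minimum at the reactant end of the path. Across the whole step we find a -10.5 kcal/mol reaction energy in electronic energy between the minima at the two ends of the path at M06-2X/def2-TZVP//B3LYP-D3(BJ)/def2-SVP in the gas phase. How high is the climb? At the level of the geometry itself we have a 69.0 kcal/mol barrier in electronic energy above the minimum at the reactant end of the path at B3LYP-D3(BJ)/def2-SVP in the gas phase. A second functional returns a 75.2 kcal/mol barrier in electronic energy above the minimum at the reactant end of the path at ωB97M-V/def2-TZVP//B3LYP-D3(BJ)/def2-SVP in the gas phase. Finally there is a 76.7 kcal/mol barrier in electronic energy above the minimum at the reactant end of the path at M06-2X/def2-TZVP//B3LYP-D3(BJ)/def2-SVP in the gas phase. Set against that number, the blind forecast of 70.0 kcal/mol for the barrier in electronic energy above the minimum at the reactant end of the path at M06-2X/def2-TZVP//B3LYP-D3(BJ)/def2-SVP in the gas phase came out 6.7 kcal/mol too low.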